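Groups first, as drawn in `O=C1CC[N+:6](=[CH2:9])[N-:2]1.C[C:3]#[C:5]C(F)F>>C[C:3]1=[C:5](C(F)F)[CH2:9][N:6]2CCC(=O)[N:2]21`. C3 carries a methyl group, C5 carries a difluoromethyl group, and C3 and C5 share a triple bond. On the other partner, C9 is a methylene end double-bonded to N6, which has a formal positive charge. N6 is bonded to N2, which has a formal negative charge, and N2 is bonded to the carbonyl carbon. The two nitrogens belong to a five-membered ring with the carbonyl carbon and two methylene carbons.

The step drawn here, read from left to right, is a 1,3-dipolar cycloaddition of an azomethine imine to an alkyne.

Drawn on the right side: C9-C5 forms, N2-C3 forms, C3-C5 drops to a double bond and C9-N6 drops to a single bond. The product has two five-membered rings that share the nitrogen-nitrogen bond.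

How high should the climb be from the structures alone? The forecaster reasoned that the difluoromethyl group would make the alkyne a better acceptor. The methyl group on C3 should act as a mild donor. Having both alkyne carbons substituted should push the barrier up. The forecaster thought that the carbonyl group would stabilise the negative charge on N2 and reduce its reactivity. The forecaster concluded that these effects would balance out at a barrier typical of stabilised dipoles meeting electron-poor internal alkynes.

For the overall energy, the forecaster reasoned that two pi bonds would be traded for two new sigma bonds. The charge separation of the dipole should be quenched as well. The whole step should then run downhill.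

On to the calculation. Unless the sentence names something else, read every energy as electronic energy at ωB97M-V/def2-TZVP on geometries from B3LYP-D3(BJ)/def2-SVP in the gas phase and every barrier as measured from the complex of the two partners. For this saddle point the calculation gives a 16.9 kcal/mol barrier above the complex of the two partners, in electronic energy at ωB97M-V/def2-TZVP//B3LYP-D3(BJ)/def2-SVP in the gas phase. The blind forecast of 19.0 kcal/mol for the barrier in electronic energy above the complex of the two partners at ωB97M-V/def2-TZVP//B3LYP-D3(BJ)/def2-SVP in the gas phase lies 2.1 kcal/mol over the calculated value.

Same structures, other levels of theory. Keeping the structures of the saddle point and of the minima on both sides as B3LYP-D3(BJ)/def2-SVP gave them, the barrier in electronic energy above the complex of the two partners in the gas phase is 15.4 kcal/mol at B3LYP-D3(BJ)/def2-SVP, 16.3 kcal/mol at B3LYP/6-31G(d), 13.6 kcal/mol at PBE0-D3(BJ)/def2-TZVP, 17.5 kcal/mol at ωB97X-D/6-311+G(d,p) and 16.9 kcal/mol at ωB97M-V/def2-TZVP. Each shift below starts from the level that supplied the geometries. From B3LYP-D3(BJ)/def2-SVP to B3LYP/6-31G(d)//B3LYP-D3(BJ)/def2-SVP the barrier, counted from the complex of the two partners, moves by 0.9 kcal/mol: the two values count as about the same; both barriers are in electronic energy in the gas phase. Next, from B3LYP-D3(BJ)/def2-SVP to PBE0-D3(BJ)/def2-TZVP//B3LYP-D3(BJ)/def2-SVP the barrier, counted from the complex of the two partners, falls by 1.8 kcal/mol; both barriers are in electronic energy in the gas phase. Then from B3LYP-D3(BJ)/def2-SVP to ωB97X-D/6-311+G(d,p)//B3LYP-D3(BJ)/def2-SVP the barrier, counted from the complex of the two partners, rises by 2.1 kcal/mol; both barriers are in electronic energy in the gas phase.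

Last, where the step leads. The step shows a reaction energy of -50.0 kcal/mol between the minima at the two ends of the path, in electronic energy at B3LYP-D3(BJ)/def2-SVP in the gas phase. The path closes with a reaction energy of -51.1 kcal/mol between the minima at the two ends of the path, in electronic energy at ωB97M-V/def2-TZVP//B3LYP-D3(BJ)/def2-SVP in the gas phase. The blind forecast of -47.0 kcal/mol for the reaction energy in electronic energy between the minima at the two ends of the path at ωB97M-V/def2-TZVP//B3LYP-D3(BJ)/def2-SVP in the gas phase lies 4.1 kcal/mol over the calculated value.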